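From `C[N-:1][N+:4]#[C:8]C(F)(F)F.C1[CH:3]=[CH:9]1>>C[N:1]1[N:4]=[C:8](C(F)(F)F)[C@H:3]2C[C@@H:9]12`, the bonds that have to be made are C8-C3 and N1-C9, and the multiple bonds that have to give way are C3-C9 and C8-N4. As drawn, from left to right, this step is a 1,3-dipolar cycloaddition of a nitrile imine to an alkene.

One molecule, `C[N-:1][N+:4]#[C:8]C(F)(F)F`, is an open chain running from a methyl group through N1 and N4 to C8 and on to a trifluoromethyl group. N1 carries the formal negative charge and holds the methyl group. N4 carries the formal positive charge and has a triple bond to C8, the carbon that bears the trifluoromethyl group. N1 and C8 are the two ends of this three-atom unit, with N4 in the middle, and each end takes one new bond.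

The other molecule, `[CH:9]1=[CH:3]C1`, is cyclopropene: a three-membered ring of C3, C9 and one unlabelled methylene carbon, with a double bond between C3 and C9 and one hydrogen on each of these two carbons. As drawn, the two alkene carbons carry identical substituents, so the labels tell them apart by partner alone: C3 joins C8, and C9 joins N1.

C3-C9 drops to a single bond and C8-N4 drops to a double bond, while N1-N4 is drawn as a single bond on both sides of the arrow. The product holds a new five-membered ring of N1, N4, C8, C3 and C9, fused along C3-C9 to the three-membered ring. N1 is now neutral and bears the methyl group, and C8 bears the trifluoromethyl group and a double bond to N4.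

On geometries from B3LYP-D3(BJ)/def2-SVP throughout: electronic energies in the gas phase, with barriers from the complex of the two partners. The two molecules first bind to a complex that lies 3.4 kcal/mol below them at M06-2X/def2-TZVP; from the separated molecules the saddle point stands at 3.5 kcal/mol: the barriers here count from the complex, where the climb starts. 6.9 kcal/mol at M06-2X/def2-TZVP, 5.6 kcal/mol at ωB97M-V/def2-TZVP: this step's barrier moves by -1.3 kcal/mol between the two. Its class, 285 steps computed alike, has a median of -1.0 kcal/mol for that change, with eight of ten from -1.4 kcal/mol to -0.5 kcal/mol: this step lies inside that span. What to allow for on a next step of this class computed alike: 0.5 kcal/mol around the barrier at M06-2X/def2-TZVP with the class's median added, as in eight of ten or more of these steps. On this step itself 6.9 kcal/mol with the median added gives 5.9 kcal/mol, 0.3 kcal/mol from the 5.6 kcal/mol at ωB97M-V/def2-TZVP: within that allowance; with nothing added the two barriers lie 1.3 kcal/mol apart; this step is one of the 285 steps counted.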